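Question: in the step `CCC(=O)[N:8]=[S@@:2](C)[CH2:4][C:1](C)=[CH2:5]>>CCC(=O)[N:8]([CH2:5][C:1](C)=[CH2:4])[S:2]C`, which bonds are new on the product side, which are gone, and between which labelled atoms?

As drawn, from left to right, this step is a [2,3] rearrangement of an allyl sulfilimine to an N-allyl sulfenamide.

On the reactant side, N8 carries a propanoyl group through its carbonyl carbon and has a double bond to S2. S2 also bears a methyl group and the methylene carbon C4, and it is drawn as a stereocentre with a defined configuration. C4 is joined to C1, which carries a methyl group and a double bond to the methylene end C5. On the product side, N8 has three single-bonded partners: the carbonyl carbon, S2 and C5. S2 has two partners, N8 and the methyl carbon, and it carries no stereo mark. C5-N8 is the new bond between nitrogen and carbon. C4-S2 breaks. C1-C4 rises to a double bond, which makes C4 the methylene end of the product's alkene. C5-C1 drops to a single bond. The sulfur-nitrogen bond is drawn double in the reactant and single in the product.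

One set of geometries, optimised at B3LYP-D3(BJ)/def2-SVP, serves both levels; a reaction energy is the difference between the reactant and the product, each at its lowest located minimum; the comparison is of electronic energies in the gas phase. This step's reaction energy reads -28.6 kcal/mol at B3LYP-D3(BJ)/def2-SVP and -22.0 kcal/mol at ωB97M-V/def2-TZVP; the shift is +6.6 kcal/mol. Among the 70 steps counted for this class, the median shift is +6.8 kcal/mol, with eight of ten between +5.8 kcal/mol and +8.2 kcal/mol; among those counted, this step lies inside that span. For a further step in this class, add 6.8 kcal/mol to its reaction energy at B3LYP-D3(BJ)/def2-SVP to estimate the one at ωB97M-V/def2-TZVP, allowing 1.4 kcal/mol, that span's farthest reach from its median; such a margin covers the move from one level to the other and says nothing of the error left at the second. Worked on this step, -28.6 kcal/mol plus 6.8 kcal/mol makes -21.8 kcal/mol; the value computed at ωB97M-V/def2-TZVP is -22.0 kcal/mol; the two values lie 0.2 kcal/mol apart, inside the margin; the rule aside, 6.6 kcal/mol separates the value at B3LYP-D3(BJ)/def2-SVP from the value at ωB97M-V/def2-TZVP.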